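Which bonds have to be made and broken in `C1CC1[N+:5](=[CH2:9])[O-:3].CO[C:4]#[CH:2]>>CO[C:4]1=[CH:2][CH2:9][N:5](C2CC2)[O:3]1`?

The step drawn here, read from left to right, is a 1,3-dipolar cycloaddition of a nitrone to an alkyne.

Two bonds form, C9-C2 and O3-C4, and no bond breaks outright as drawn. C9-N5 drops to a single bond, and C2-C4 drops to a double bond.

What does the nitrone bring to these changes? The nitrone `C1CC1[N+:5](=[CH2:9])[O-:3]` offers three reacting atoms in a chain: C9, N5 and O3. C9 is a methylene end, joined to N5 by a double bond. N5 carries the formal positive charge and also bears the cyclopropyl group, a ring of three carbons outside the reacting atoms. O3 is bonded to N5 alone and carries the formal negative charge.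

What does the alkyne bring? The alkyne `CO[C:4]#[CH:2]` offers two reacting atoms, C2 and C4, joined by the triple bond. C2 is the terminal carbon and bears one hydrogen. C4 bears the methoxy group through that group's oxygen, which has no part in the bonds that change.

Which end meets which? The labels pair them: C9 bonds to C2, the carbon with the hydrogen, and O3 bonds to C4, the carbon with the methoxy group. At the saddle point, C9, N5, O3, C4 and C2 form a ring of five atoms.

What is new in the product? The product `CO[C:4]1=[CH:2][CH2:9][N:5](C2CC2)[O:3]1` holds a new ring of five atoms, and its formal charges are gone: N5 and O3 are both neutral, and N5 keeps the cyclopropyl group.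

On geometries from B3LYP-D3(BJ)/def2-SVP throughout: electronic energies in the gas phase, with barriers from the separated molecules.

+5.2 kcal/mol: by so much this step's barrier moves from B3LYP-D3(BJ)/def2-SVP, 6.4 kcal/mol, to ωB97M-V/def2-TZVP, 11.6 kcal/mol.

Its class, 194 steps computed alike, has a median of +4.8 kcal/mol for that change, with eight of ten from +3.5 kcal/mol to +5.6 kcal/mol: this step lies inside that span.

In eight of ten or more of these steps the class's median, added to the barrier at B3LYP-D3(BJ)/def2-SVP, gave the barrier at ωB97M-V/def2-TZVP to within 1.3 kcal/mol: on a next step of the class computed alike allow for that much.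

For this step the sum is 11.2 kcal/mol and the barrier at ωB97M-V/def2-TZVP 11.6 kcal/mol: 0.4 kcal/mol apart, within the allowance; with nothing added the two barriers lie 5.2 kcal/mol apart; this step is itself among the 194 steps counted.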